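`C/[CH:2]=[CH:10]/C.C[C:1](=[O:4])[O:9][OH:6]`

Let us put the bond changes on the board, atom by atom. C2-O6 forms and C10-O6 forms; these two close the ring of three atoms in the product. H6-O4 forms as well. On the other side of the ledger, O6-H6 breaks and O6-O9 breaks. The alkene is `C/[CH:2]=[CH:10]/C`, the peracid is `C[C:1](=[O:4])[O:9][OH:6]`, and we end with the epoxide `C[C@@H:2]1[C@@H:10](C)[O:6]1` and the acid `C[C:1]([OH:4])=[O:9]`.

Look at what O6 has to do. It is the outer oxygen of the peroxide unit, it carries H6, and it is joined to O9. In the product it holds C2 and C10 and nothing else. H6 ends on O4, the oxygen drawn as the carbonyl oxygen of the peracid, while O9 becomes the carbonyl oxygen of the acid.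

That leaves us with questions. Do the two carbon-oxygen bonds to O6 grow as a pair, or does one carbon get there sooner? When does the proton move, relative to the cleavage of the peroxide bond? Where on the path does the transition state lie? And how high is it?

We need two conventions for the walk. On the bonds, by bond order is meant the Wiberg bond order in the IAO basis, by charge the IAO charge. On the energies, barriers are counted from the complex of the two partners; unless something else is named they are given in electronic energy, in the gas phase, at B3LYP-D3(BJ)/def2-SVP.

We start at the reactant end and look at how O6 stands over the two alkene carbons, and at where H6 is. 1% into the stretch of the path in which the bonds change, the electronic energy at B3LYP-D3(BJ)/def2-SVP in the gas phase stands at 8.0 kcal/mol above the complex of the two partners; C2-O6 is 2.43 Å long (bond order 0.05), C10-O6 is 2.46 Å long (0.05), H6-O4 is 1.74 Å long (0.10), O6-H6 is 0.99 Å long (0.75), O6-O9 is 1.48 Å long (0.90).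

Next we want a point in the middle of the stretch, and there we watch three things: the two distances from O6 to carbon, the peroxide bond, and the two bonds of H6. 50% into that stretch the energy stands at 15.7 kcal/mol; C2-O6 is 1.96 Å long (bond order 0.41), C10-O6 is 2.00 Å long (0.40), H6-O4 is 1.58 Å long (0.19), O6-H6 is 1.03 Å long (0.68), O6-O9 is 1.94 Å long (0.38).

Now the questions, one at a time. For the two ring-closing bonds, along the path C2-O6 and C10-O6 change together. For the proton's two bonds, along the path H6-O4 and O6-H6 change together. How does the proton stand against the peroxide bond? In the calculation, along the path O6-O9 changes before O6-H6. And against the ring closure, along the path H6-O4 lags behind C2-O6.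

Is there any resting place on the way? The computed profile says that the path has a single stage.

Where is the top? We find that the transition state comes at 39% of the stretch of the path in which the bonds change, and judged by how far the bond changes have come, the transition state is early. For the proton at that place, at the transition state, O6-H6 is less advanced than O6-O9.

What remains is the height. The path we have just walked has a barrier in electronic energy above the complex of the two partners at B3LYP-D3(BJ)/def2-SVP in the gas phase that comes to 17.1 kcal/mol. On the same geometries, the second functional yields a barrier in electronic energy above the complex of the two partners at ωB97M-V/def2-TZVP//B3LYP-D3(BJ)/def2-SVP in the gas phase that comes to 25.9 kcal/mol.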